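Which bonds are new and which are altered in the step `Cc1ccc([C:9]#[N+:3][CH-:6][C:4](C)=[CH2:5])cc1>>Cc1ccc([C:9]2=[N:3][CH:6]=[C:4](C)[CH2:5]2)cc1`, and what stands at its reacting atoms? The reactant `[CH2:5]=[C:4](C)[CH-:6][N+:3]#[C:9]c1ccc(C)cc1` carries a para-tolyl group on C9 and a methyl group on C4, and C5 is a terminal methylene. C6 bears one hydrogen and a formal negative charge, and the neighbouring N3 bears a formal positive charge. These atoms form an open chain of five, with C9 and C5 as its two ends. The product `CC1=CN=C(c2ccc(C)cc2)C1` is a neutral five-membered ring, and it holds the same five atoms.

As drawn, from left to right, this step is a 1,5-electrocyclisation of a C-vinyl nitrile ylide.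

One bond is new on the product side: C9-C5 forms, between the carbon that bears the para-tolyl group and the methylene end. No link between two atoms of the reactant is gone. C9-N3, a triple bond in the reactant, drops to a double bond. C4-C5, the double bond of the vinyl unit, drops to a single bond. C6-C4, a single bond in the reactant, rises to a double bond. The formal charges on N3 and C6 have no counterpart in the product. The ring of the product has two double bonds, C9-N3 and C6-C4, and C5 is the one ring atom that stands in neither of them.

Energies, geometries and harmonic frequencies alike come from B3LYP-D3(BJ)/def2-SVP, gas phase; in this class one molecule becomes another; for both reaction energies the reactant side's energy is taken off the product side's: a difference between the reactant and the product, each at its lowest located minimum; free energies are for ideal gases at 298.15 K, each species at 1 atm. This step's reaction energy: -42.2 kcal/mol in electronic energy, -37.9 kcal/mol in free energy; the correction is +4.3 kcal/mol. Zero-point energy and thermal enthalpy give +1.1 kcal/mol of the correction, the entropy term +3.2 kcal/mol. Class aside, over 14,077 computed steps in which one molecule becomes another, none larger than 26 non-hydrogen atoms, around a median of 0.0 kcal/mol, four in five of the corrections lie from -1.7 kcal/mol to +2.8 kcal/mol; where no class is known, nothing is added to the electronic reaction energy; keep a margin of 2.8 kcal/mol. +3.4 kcal/mol is the median correction of 99 counted steps of this one class; four in five of them lie from +2.6 kcal/mol to +4.0 kcal/mol; this step's own correction lies over that range. On a further step of the class the estimate of the reaction energy in free energy is its electronic reaction energy plus 3.4 kcal/mol, give or take 0.8 kcal/mol, as far as that range reaches from the median; it is the correction's spread that the margin measures: how accurate the reaction energy is at this level is another matter. Here the rule by the count of molecules leaves -42.2 kcal/mol as it stands, and the calculation gives -37.9 kcal/mol: a gap of 4.3 kcal/mol, outside that rule's margin of 2.8 kcal/mol. By the class's median, -42.2 kcal/mol plus 3.4 kcal/mol, the estimate for this step is -38.8 kcal/mol: a gap of 0.9 kcal/mol to the computed -37.9 kcal/mol, outside the class's margin of 0.8 kcal/mol; the nearer estimate is the class's. This step's electronic reaction energy is better taken from ωB97M-V/def2-TZVP, which on the same geometries gives -49.8 kcal/mol.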